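In the six-membered ring on the left of `COC(=O)C[C:3]1=[C:2](Cl)[CH2:7][O:5][C:8](=O)[CH2:9]1>>COC(=O)C[C:3]([C:2](Cl)=[CH2:7])=[CH2:9].O=[C:8]=[O:5]`, chlorine sits on C2, and a methylene bearing the methyl ester group sits on C3. The ring double bond joins C3 and C2. A methylene, C7, links C2 to the ring oxygen O5, while another methylene, C9, links C3 to the carbonyl carbon C8. On the right, C2 still carries the chlorine and C3 still carries the ester side chain, now in an open chain with C7 and C9 as methylene ends.

Two bonds break, C9-C8 and C7-O5. C9-C3 rises to a double bond, and so does C2-C7, while C3-C2 drops to a single bond. O5-C8 rises to a double bond as well, and carbon dioxide departs. The step drawn here, read from left to right, is a retro-hetero-Diels-Alder loss of carbon dioxide from a 3,6-dihydro-2-pyranone to a diene.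

The saddle point and the minima on both sides were optimised at B3LYP-D3(BJ)/def2-SVP, and each other level is a single point on those geometries. The discussion concerns this one saddle point and passes no judgement on any level. How high is the barrier at each level? How far apart do the levels place it, and what becomes of the energy between the two sides?

What follows is electronic energy at B3LYP-D3(BJ)/def2-SVP in the gas phase wherever nothing else is named, with each barrier counted from the reactant at its lowest located minimum. On the optimised saddle point, the calculation yields a barrier in electronic energy above the reactant at its lowest located minimum at B3LYP-D3(BJ)/def2-SVP in the gas phase that comes to 41.1 kcal/mol. The first single point returns a barrier in electronic energy above the reactant at its lowest located minimum at B3LYP/6-31G(d)//B3LYP-D3(BJ)/def2-SVP in the gas phase that comes to 43.6 kcal/mol. The second single point returns a barrier in electronic energy above the reactant at its lowest located minimum at M06-2X/6-31G(d)//B3LYP-D3(BJ)/def2-SVP in the gas phase that comes to 50.6 kcal/mol.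

Now the two sides of the step, the ring against the diene and carbon dioxide. The geometry's own level comes first, with a 4.2 kcal/mol reaction energy in electronic energy between the separate, relaxed molecules of the two sides at B3LYP-D3(BJ)/def2-SVP in the gas phase. The first single point gives a 1.2 kcal/mol reaction energy in electronic energy between the separate, relaxed molecules of the two sides at B3LYP/6-31G(d)//B3LYP-D3(BJ)/def2-SVP in the gas phase. The second single point gives an 8.7 kcal/mol reaction energy in electronic energy between the separate, relaxed molecules of the two sides at M06-2X/6-31G(d)//B3LYP-D3(BJ)/def2-SVP in the gas phase.

The differences in the barrier come last, in the same order of levels. In electronic energy in the gas phase, the change from B3LYP-D3(BJ)/def2-SVP to B3LYP/6-31G(d)//B3LYP-D3(BJ)/def2-SVP raises the barrier, counted from the reactant at its lowest located minimum, by 2.5 kcal/mol. In electronic energy in the gas phase, the change from B3LYP-D3(BJ)/def2-SVP to M06-2X/6-31G(d)//B3LYP-D3(BJ)/def2-SVP raises the barrier, counted from the reactant at its lowest located minimum, by 9.5 kcal/mol. Outside that comparison, ωB97M-V/def2-TZVP, which benchmarks usually find more accurate, gives this step a barrier of 47.2 kcal/mol and a reaction energy of +3.2 kcal/mol on the same geometries.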